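`CO[B:3](OC)[C@H:1]1[CH:9]=[CH:2][C:6](Br)=[CH:5]1`

Question: how does the boron atom with its two methoxy groups pass from C1 to C9 in `CO[B:3](OC)[C@H:1]1[CH:9]=[CH:2][C:6](Br)=[CH:5]1>>CO[B:3](OC)[C@@H:9]1[CH:1]=[CH:5][C:6](Br)=[CH:2]1`, how high is the climb, and what does the transition state look like?

Seeing the structures, the forecaster pictured the boron atom sliding off its saturated carbon and along the ring to the neighbouring carbon.

The step drawn here, read from left to right, is a [1,5]-sigmatropic shift of a boryl group around a cyclopentadiene ring.

The two sides of this step are mirror images of one molecule, which a drawing without stereo marks does not show: the step is degenerate.

The drawing gives the following facts. The ring has five atoms. Going round it from C1 one meets C9, C2, C6 and C5. Bromine stands on C6, two bonds from C1 and two bonds from C9. In the reactant boron sits on C1, and C9-C2 and C6-C5 are drawn double. In the product B3-C9 has formed and B3-C1 is lost. C1-C5 rises to a double bond, and so does C2-C6. C9-C2 drops to a single bond, and so does C6-C5.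

The forecaster reasoned that the empty orbital on boron would engage the double bond between C9 and C2 as B3-C1 stretched. The forecaster pictured a bridged transition state in which boron would sit between C1 and C9, partly bound to both. The methoxy groups should matter for the height of the climb. Their oxygen lone pairs should donate into the empty boron orbital, and boron should then be less eager to draw electrons from the ring. The forecaster concluded that the barrier would stand above that of a boron bearing only carbon substituents. The forecaster argued that the shift would still be a well-defined process of pericyclic type. For the geometry, the forecaster reasoned that a near-thermoneutral step with a bridged structure would have a transition state neither early nor late. The forecaster took a normal boron-carbon single bond as its yardstick and expected each partial bond to be stretched well beyond it. The forecaster reasoned that bromine would disturb the symmetry only slightly and that B3-C1 would be marginally the shorter of the two, but the premise is mistaken: bromine stands equally far round the ring from C1 and C9, so it does not disturb that symmetry at all.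

Now the energies. Unless the sentence names something else, read every energy as electronic energy at ωB97M-V/def2-TZVP on geometries from B3LYP-D3(BJ)/def2-SVP in the gas phase and every barrier as measured from the reactant at its lowest located minimum. The overall balance of the step is a 0.0 kcal/mol reaction energy at ωB97M-V/def2-TZVP//B3LYP-D3(BJ)/def2-SVP in the gas phase, in electronic energy, between the reactant and the product, each at its lowest located minimum. The path passes over a barrier of 16.1 kcal/mol at ωB97M-V/def2-TZVP//B3LYP-D3(BJ)/def2-SVP in the gas phase, in electronic energy, above the reactant at its lowest located minimum. The blind forecast of 22.0 kcal/mol for the barrier in electronic energy above the reactant at its lowest located minimum at ωB97M-V/def2-TZVP//B3LYP-D3(BJ)/def2-SVP in the gas phase turned out 5.9 kcal/mol too high.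

Next comes the geometry, and with it the bonding. The bond orders are of Wiberg's kind, in the IAO basis and the charges are IAO charges, at B3LYP-D3(BJ)/def2-SVP. The path opens with a B3-C1 distance of 1.60 Å at the reactant end of the path. The optimised transition state has a B3-C1 distance of 1.82 Å at the transition state. The forecast of 1.98 Å for B3-C1 turned out 0.16 Å too long. On the other carbon the same structure has a B3-C9 distance of 1.82 Å. The forecast of 2.00 Å for B3-C9 turned out 0.18 Å too long. The path closes with a B3-C9 distance of 1.60 Å at the product end of the path. B3-C9 at the transition state, 1.82 Å, and B3-C1, 1.82 Å, are about the same.

What do the bond orders say? The two links to boron carry a B3-C9 bond order of 0.48 at the transition state and a B3-C1 bond order of 0.48. Within the ring the calculation has a C1-C5 bond order of 1.31 and a C9-C2 bond order of 1.31. Two other ring bonds carry a C2-C6 bond order of 1.42 and a C6-C5 bond order of 1.42.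

The charges come next. The carbon that gives up boron appears as C1 with a charge of -0.26 e at the reactant end of the path and C1 with a charge of -0.20 e at the transition state. The carbon that receives it appears as C9 with a charge of -0.14 e at the reactant end of the path and C9 with a charge of -0.20 e at the transition state. Boron itself appears as B3 with a charge of 0.50 e at the reactant end of the path and B3 with a charge of 0.51 e at the transition state.

How far have the bonds come at the top of the climb? B3-C9 has covered 52% of the way to its product bond order, and B3-C1 has covered 48% of the way to its product bond order. The two forming and breaking bonds have made 50% of their change in bond order on average. The structure carries a synchronicity of 0.95 at the transition state. Along the path the bonds change in one stage. The blind forecast that the transition state would be central holds: the transition state is central.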